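Which groups sit on or next to the reacting atoms here? You read them off the reaction as drawn: `Clc1ccc(-[n:3]2[n:6][n:7][c:9](-c3ccccc3)[n:4]2)cc1>>Clc1ccc([N-:3][N+:4]#[C:9]c2ccccc2)cc1.[N:6]#[N:7]`. As drawn, from left to right, this step is a loss of dinitrogen from a 2,5-disubstituted tetrazole to a nitrile imine. Now take the left side, `Clc1ccc(-[n:3]2[n:6][n:7][c:9](-c3ccccc3)[n:4]2)cc1`. What is this molecule? It holds a five-membered ring of four nitrogen atoms and one carbon atom, and it carries two aryl groups. Walk round the ring and you meet N3, N6, N7, C9 and N4, and N4 is bonded back to N3. N3 bears a phenyl ring with a chlorine atom in the para position. C9 bears a plain phenyl ring. So each aryl group stands on a ring atom, and N4 lies between those two substituted atoms, bonded to both. N6 and N7 are the neighbouring pair on the other side of the ring, and neither of them carries a group.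

Which bonds change? Two bonds break: C9-N7 and N3-N6. Those two cuts open the ring and set the pair N6 and N7 free as dinitrogen, `N#N`, drawn with a triple bond between its two atoms. What does the right side hold beside it? It holds `Clc1ccc([N-:3][N+:4]#[C:9]c2ccccc2)cc1`, an open chain with the atoms N3, N4 and C9 in a row. New in this chain is the triple bond drawn for C9-N4. N4 now bears a formal positive charge, and N3 bears a formal negative charge.

Geometries from B3LYP-D3(BJ)/def2-SVP; on them electronic energies in the gas phase, barriers from the reactant at its lowest located minimum. From B3LYP-D3(BJ)/def2-SVP to B3LYP-D3(BJ)/def2-TZVP this step's barrier goes from 38.1 kcal/mol to 34.5 kcal/mol: by -3.6 kcal/mol. The 171 steps of its class computed alike show -3.5 kcal/mol in the median for that change, eight of ten between -3.8 kcal/mol and -3.1 kcal/mol: this step lies inside that span. A next step of this class computed alike: its barrier at B3LYP-D3(BJ)/def2-SVP plus the class's median, give or take 0.4 kcal/mol, is what to expect at B3LYP-D3(BJ)/def2-TZVP: it held in eight of ten or more of these steps. On this step itself 38.1 kcal/mol with the median added gives 34.6 kcal/mol, 0.1 kcal/mol from the 34.5 kcal/mol at B3LYP-D3(BJ)/def2-TZVP: within that allowance; with nothing added the two barriers lie 3.6 kcal/mol apart; this step is one of the 171 steps counted.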